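The 3-cyanophenyl member: `N#Cc1cccc([C@@:3]23[CH:9]=[CH:11][C@@H:8]([CH:4]=[CH:1]2)[CH2:10][CH2:6]3)c1>>N#Cc1cccc(-[c:3]2[cH:9][cH:11][cH:8][cH:4][cH:1]2)c1.[CH2:10]=[CH2:6]`

The 2-chlorophenyl member: `Clc1ccccc1[C@@:3]12[CH:9]=[CH:11][C@@H:8]([CH:4]=[CH:1]1)[CH2:10][CH2:6]2>>Clc1ccccc1-[c:3]1[cH:9][cH:11][cH:8][cH:4][cH:1]1.[CH2:10]=[CH2:6]`

One class holds both reactions shown: taken from left to right as drawn, either one is a retro-Diels-Alder loss of an alkene from a bicyclooctadiene to an arene.

The core is the same in the 3-cyanophenyl member and the 2-chlorophenyl member, and so is what happens to it. On the left-hand side stands one bicyclic molecule with bridgehead carbons C3 and C8, joined by three two-carbon bridges. In one bridge C9 and C11 share a double bond, and in another C4 and C1 do. The third bridge is saturated, with C6 bonded to C3 and C10 bonded to C8. On the right-hand side stand two molecules: ethene, made from C10 and C6, and a compound of two linked benzene rings, one of them built from C3, C9, C11, C8, C4 and C1.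

In both reactions C3-C6 and C8-C10 break, and C10-C6 rises to a double bond. In the new benzene ring, C3-C9, C3-C1, C11-C8 and C8-C4 gain double-bond character, while C9-C11 and C4-C1, isolated double bonds on the left-hand side, are now ring bonds of the benzene ring.

The one group changed is the aryl group on C3, an atom whose bonds change, and it is bonded to C3 on both sides. In the 3-cyanophenyl member, the cyano group stands on an aryl carbon two ring bonds from the carbon bonded to C3. In the 2-chlorophenyl member, the chlorine stands on the aryl carbon right next to that carbon.

The same structures, those optimised in the gas phase, are used in both media; two reaction energies within 1.0 kcal/mol of each other are too close to call; otherwise the more negative one is named as the lower; the reaction energies compared are electronic ones, from the single level B3LYP-D3(BJ)/def2-SVP; right-hand side less left-hand side, taken between the separate, relaxed molecules of the two sides: that is either member's reaction energy.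

Taken in the gas phase, the reaction energy is -6.8 kcal/mol in the 3-cyanophenyl member's case and -6.0 kcal/mol in the 2-chlorophenyl member's, 0.8 kcal/mol from each other: no lower member is named.

The reaction energies in a conductor-like polarizable continuum model of acetonitrile are -8.2 kcal/mol (the 3-cyanophenyl member) and -7.1 kcal/mol (the 2-chlorophenyl member); the two differ by 1.1 kcal/mol, with the 3-cyanophenyl member the lower.

The difference, the 2-chlorophenyl member's reaction energy less the 3-cyanophenyl member's, is what a formal exchange would cost or give: the 2-chlorophenyl member's reaction forwards together with the 3-cyanophenyl member's backwards.

As the medium changes, the 3-cyanophenyl member's reaction energy shifts by -1.4 kcal/mol, the 2-chlorophenyl member's by -1.1 kcal/mol; the difference between the two changes by 0.3 kcal/mol, from +0.8 kcal/mol to +1.1 kcal/mol.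

From 62 reactions of this class 62 pairs were formed and counted: a pair's difference changes by a median of 0.2 kcal/mol, against 1.3 kcal/mol for a reaction energy alone, both as sizes; in eight pairs out of ten the change is 0.5 kcal/mol or less; 26 pairs can be ranked in the gas phase, and in the conductor-like model of acetonitrile the ranking is unchanged in 22, reversed in none and lost, as too close, in 4; this pair is one of the pairs counted for the class.

If a further pair from the class is to be judged, estimate the difference in the conductor-like model of acetonitrile by the one in the gas phase; eight times out of ten the two lie within 0.5 kcal/mol; the ranking is kept in 22 of 26 ranked pairs; for a single reaction energy the median shift is 1.3 kcal/mol: at least twice a difference's 0.2 kcal/mol; whether the continuum model is right in itself, these counts do not say.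

This pair: a change of 0.3 kcal/mol in the difference, within the 0.5 kcal/mol that covers eight pairs in ten; and a ranking is possible in the conductor-like model of acetonitrile (the 3-cyanophenyl member lower) but not in the gas phase.

How often such an estimate holds was counted on some computed cases of the class; for further cases it may hold less often.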